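Start at the substituents in `[H]/N=[C:5](/C)[N:4](C)[CH:7]=[C:2]=C>>[H]/N=[C:5](/C)[C:2](=C)/[CH:7]=[N:4]/C`. C5 carries a methyl group and a doubly bonded nitrogen with one hydrogen on it, and its third neighbour is N4. N4 carries a methyl group of its own and has C7 as its other neighbour. C7 bears one hydrogen and is one end of an allene: it is double-bonded to C2, the central allene carbon, and C2 is double-bonded to a terminal methylene carbon. C2 bears no hydrogen. The reactant `[H]/N=[C:5](/C)[N:4](C)[CH:7]=[C:2]=C` is an amidine with a methyl group and an allenyl group on N4, and C5 is its central amidine carbon. Four bonds change in this step, all of them among C5, N4, C7 and C2. Steps of two public data sets, computed anew, with the same pattern of forming, breaking and order-changing bonds between the same elements make up its class. Now the changes, one atom pair at a time. C5 is the atom that swaps partners: N4-C5 breaks and C5-C2 forms, which puts the amidine carbon on the central allene carbon. In the same step N4-C7 rises to a double bond and C7-C2 drops to a single bond. The two methyl groups, the hydrogen on C7, the doubly bonded nitrogen at C5 and the terminal methylene all stay on their atoms as drawn. The product `[H]/N=[C:5](/C)[C:2](=C)/[CH:7]=[N:4]/C` has a new imine, with C7 as its carbon and N4 as its nitrogen, and C2 now bears C5, C7 and the methylene carbon. At the saddle point, the reacting atoms C5, N4, C7 and C2 form a ring of four atoms. Both barriers are electronic energies in the gas phase, counted from the minimum at the reactant end of the path, on geometries from B3LYP-D3(BJ)/def2-SVP. 0.0 kcal/mol: by so much this step's barrier moves from B3LYP/def2-SVP, 47.7 kcal/mol, to B3LYP-D3(BJ)/def2-SVP, 47.7 kcal/mol. Its class, 196 steps computed alike, has a median of -0.1 kcal/mol for that change, with eight of ten from -1.3 kcal/mol to +0.7 kcal/mol: this step lies inside that span. A small median move, -0.1 kcal/mol: what counts on a next step of this class computed alike is the allowance, 1.2 kcal/mol around the barrier at B3LYP/def2-SVP with the median added: it held in eight of ten or more of these steps. This step's own sum, 47.6 kcal/mol, misses its barrier at B3LYP-D3(BJ)/def2-SVP by 0.1 kcal/mol: within the allowance; with nothing added the two barriers lie 0.0 kcal/mol apart; this step is itself among the 196 steps counted.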